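The ring in which the bonds change is the four-membered ring on the left of `O=[C:7]1[NH:8][C:1](=O)[CH2:6]1>>O=[C:7]=[CH2:6].O=[C:1]=[NH:8]`. A class here gathers steps in which the same bonds change; in this step a carbon-carbon bond breaks, a carbon-nitrogen bond breaks, a carbon-carbon single bond becomes a double bond and a carbon-nitrogen single bond becomes a double bond; its fellow members are steps that start from one molecule, from two public data sets, recomputed here. Membership goes by the changing bonds and by which of them share an atom, not by what else the molecule bears; the largest member has 9 non-hydrogen atoms.

The reactant is a four-membered cyclic imide, and its ring runs C7, N8, C1, C6 and back to C7. N8 bears one hydrogen and C6 bears two. C7 and C1 are both carbonyl carbons, each with a double bond to an oxygen outside the ring. N8 links these two carbons on one side of the ring, and the methylene carbon C6 links them on the other. The bonds that break lie on opposite sides of the ring: C6-C1 breaks and N8-C7 breaks, and these two bonds share no atom. C6-C7 rises to a double bond, and N8-C1 rises to a double bond. The ring is gone, and two separate molecules stand in its place. One is ketene, `[CH2:6]=[C:7]=O`, where C6 now bears two hydrogens and a double bond to C7, and C7 bears two double bonds, one to C6 and one to its oxygen. The other is isocyanic acid, `[NH:8]=[C:1]=O`, where N8 now bears one hydrogen and a double bond to C1, and C1 bears two double bonds, one to N8 and one to its oxygen.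

B3LYP-D3(BJ)/def2-SVP, gas phase, for energies, geometries and harmonic frequencies alike; in this class one molecule passes through the saddle point, and both barriers count from the minimum at the reactant end of the path. Zero-point energy is what a molecule's vibrations keep at absolute zero; a barrier takes in its change from starting point to saddle point. This step's barrier goes from 50.9 kcal/mol in electronic energy to 47.6 kcal/mol with zero-point energy: by -3.3 kcal/mol. Four in five of 77 counted steps of the class show a correction from -3.9 kcal/mol to -1.9 kcal/mol, median -3.1 kcal/mol; this step's correction lies inside that range. For a further step of the class: its electronic barrier less 3.1 kcal/mol, margin 1.2 kcal/mol: enough in at least four of five counted steps. Tried on this step: 50.9 kcal/mol with 3.1 kcal/mol taken off comes to 47.8 kcal/mol; the calculation gives 47.6 kcal/mol: 0.2 kcal/mol off, inside the margin.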